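`N#CC/[CH:3]=[CH:7]/[CH2:4][B:1](Cl)Cl>>N#CC[C@H:3]([CH:7]=[CH2:4])[B:1](Cl)Cl`

`COC(=O)c1ccc(/[CH:3]=[CH:7]/[CH2:4][B:1](Cl)Cl)cc1>>COC(=O)c1ccc([C@H:3]([CH:7]=[CH2:4])[B:1](Cl)Cl)cc1`

As drawn, from left to right, either reaction is a 1,3-borotropic shift of an allylboron compound.

Both reactions share the same working part: a three-carbon allyl chain of C4, C7 and C3, with boron atom B1 on C4 and two chlorine atoms on B1. C4 is a methylene carbon, while C7 and C3 each carry one hydrogen and are joined by the double bond. Each starting molecule is an allylic dichloroborane with a substituent on the alkene carbon at the other end of the chain from boron.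

In both members, the B1-C3 bond forms and the B1-C4 bond breaks. C4-C7 rises to a double bond, and C7-C3 drops to a single bond. No bond to chlorine changes as drawn.

The one group that is changed sits directly on C3, the carbon that takes the new bond to boron. In the cyanomethyl member, that group is a methylene carbon bound to C3 and carrying a cyano group. In the 4-(methoxycarbonyl)phenyl member, it is a six-membered benzene ring bound to C3 through one ring carbon, with a methyl ester on the ring carbon opposite.

In each product, C3 carries a hydrogen, B1, the changed group and a vinyl group made of C7 and C4, with C4 as the terminal methylene. These four groups differ, and each product is drawn as one configuration at C3. B1 keeps its two chlorine atoms.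

Two barriers that lie 1.0 kcal/mol or less apart count as too close to call; electronic energy and the gas phase apply to every barrier here; for either member a barrier is the height above the reactant at its lowest located minimum; the geometries come from B3LYP-D3(BJ)/def2-SVP for both levels.

The cyanomethyl member's barrier stands at 27.1 kcal/mol and the 4-(methoxycarbonyl)phenyl member's at 28.6 kcal/mol at B3LYP/def2-SVP; the cyanomethyl member's is the lower by 1.5 kcal/mol.

The cyanomethyl member comes to a barrier of 24.7 kcal/mol at B3LYP-D3(BJ)/def2-SVP, the 4-(methoxycarbonyl)phenyl member to one of 26.1 kcal/mol: the two lie 1.4 kcal/mol apart, and the cyanomethyl member has the lower barrier.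

From B3LYP/def2-SVP to B3LYP-D3(BJ)/def2-SVP the cyanomethyl member's barrier moves by -2.4 kcal/mol and the 4-(methoxycarbonyl)phenyl member's by -2.5 kcal/mol; the gap, the 4-(methoxycarbonyl)phenyl member's barrier less the cyanomethyl member's, goes from +1.5 kcal/mol to +1.4 kcal/mol: a move of 0.1 kcal/mol.

Taking the counted pairs of the class together, 130 pairs of 95 reactions, a barrier's move has a median size of 2.5 kcal/mol, a gap's move one of 0.6 kcal/mol, and eight of ten gaps move by no more than 1.1 kcal/mol; counted over the 90 pairs whose gap is called at B3LYP/def2-SVP: the same order at B3LYP-D3(BJ)/def2-SVP in 83, the other order in none, too close to call in 7; this pair is one of those counted.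

When a further pair of the class is taken up, the gap at B3LYP/def2-SVP stands for the gap at B3LYP-D3(BJ)/def2-SVP, give or take 1.1 kcal/mol in eight cases of ten; a barrier by itself moves by 2.5 kcal/mol in the median, at least twice as far as a gap (0.6 kcal/mol); none of these numbers says how accurate either level is.

The gap of this pair moves by 0.1 kcal/mol, which lies within the 1.1 kcal/mol that covers eight cases of ten; the order of the two holds, with the cyanomethyl member the lower at B3LYP/def2-SVP as at B3LYP-D3(BJ)/def2-SVP.

How often such an estimate holds was counted on some computed cases of the class; for further cases it may hold less often.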